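`C[N-:2][N+:9]#[C:6]c1ccc(F)cc1.c1csc([C:3]#[CH:4])c1`

A methyl group sits on N2 and a para-fluorophenyl group on C6 of `C[N-:2][N+:9]#[C:6]c1ccc(F)cc1`, with N9 between these two atoms; a thiophene ring, joined through its carbon next to sulfur, sits on C3 of `c1csc([C:3]#[CH:4])c1`, and C4 carries a hydrogen. The product side is `C[n:2]1[n:9][c:6](-c2ccc(F)cc2)[cH:4][c:3]1-c1cccs1`. The step drawn here, read from left to right, is a 1,3-dipolar cycloaddition of a nitrile imine to an alkyne.

In the first molecule N2 carries the formal negative charge and N9 the formal positive charge; N9 is joined to N2 by a single bond and to C6 by a triple bond. The other molecule is a terminal alkyne, with its triple bond between C3 and C4. On the right stands one neutral molecule without formal charges, a pyrazole whose five-membered ring contains N2, N9, C6, C4 and C3. Two bonds form: C6-C4 and N2-C3. N2 bonds to C3, the alkyne carbon that bears the thiophene ring, and C6 bonds to C4, the alkyne carbon that bears the hydrogen. The methyl group and the thiophene ring stand on neighbouring ring atoms in the product, and C4 lies between the two ring carbons that bear the thiophene and the para-fluorophenyl group. No bond is drawn as broken: C6-N9 and C4-C3, drawn triple on the left, are both bonds of the new ring, and N9 carries no substituent there, bonded only to N2 and C6.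

Only the level of the energy changes: the geometries are those of B3LYP-D3(BJ)/def2-SVP; each reaction energy is taken between the separate, relaxed molecules of the two sides; the comparison is of electronic energies in the gas phase. For this step the calculation gives a reaction energy of -110.3 kcal/mol at M06-2X/def2-TZVP and of -114.2 kcal/mol at ωB97M-V/def2-TZVP; the shift is -3.9 kcal/mol. Among the 384 steps counted for this class, the shift has a median of -4.0 kcal/mol, eight of ten from -5.1 kcal/mol to -3.1 kcal/mol; among those counted, this step lies inside that span. For a further step of this class, take 4.0 kcal/mol off the value at M06-2X/def2-TZVP, and the result estimates its reaction energy at ωB97M-V/def2-TZVP, allowing 1.1 kcal/mol, as far as that span reaches from the median; such a margin covers the move from one level to the other and says nothing of the error left at the second. Applied to this step, the rule turns -110.3 kcal/mol into -114.3 kcal/mol (less 4.0 kcal/mol); at ωB97M-V/def2-TZVP the calculation gives -114.2 kcal/mol, 0.1 kcal/mol away, inside the margin.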